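At the reactant end two molecules lie side by side: `OC[OH:7]`, a methanediol whose hydroxyl oxygen O7 carries H7, and `N[N:5]=[O:6]`, in which N5 bears an amino group and is drawn with a double bond to O6. The product is `N[N:5]([OH:6])[O:7]CO`.

What has to happen between these drawings can be read from the labels. N5-O7 forms. O6-H7 forms. O7-H7 breaks. N5-O6 drops to a single bond. The atoms H7, O7, N5 and O6 are the ones that react, and at the transition state they make up a ring of four atoms.

Several things are open. How high does the energy stand at the start of the stretch in which the bonds change? Where in that stretch does the transition state come? How far has each bond come there? How high is the barrier?

Two conventions are needed for the walk along the path. For the energies, the level is B3LYP-D3(BJ)/def2-SVP in the gas phase and the energies are given in electronic energy, unless something else is named; a barrier is counted from the complex of the two partners. For the bonds, bond orders are Wiberg bond orders in the IAO basis and charges are IAO charges.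

The place to look at the start is H7, which sits between its own oxygen O7 and the oxygen O6 of the other molecule, and the gap from N5 to O7. In the calculation, 1% into the stretch of the path in which the bonds change, the electronic energy at B3LYP-D3(BJ)/def2-SVP in the gas phase stands at 32.0 kcal/mol above the complex of the two partners; N5-O7 is 2.19 Å long (bond order 0.09), O6-H7 is 1.55 Å long (0.12), O7-H7 is 0.98 Å long (0.73).

Where does the top of the path lie? According to the computed path, the transition state comes at 23% of the stretch of the path in which the bonds change. As to its character, judged by how far the bond changes have come, the transition state is central.

How do the three bonds compare at that top? For the two bonds to hydrogen, O7-H7 and O6-H7 are about equally far along at the transition state. For the bond between the heavy atoms, at the transition state, O6-H7 is further along than N5-O7.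

At which place does each bond pass the midpoint of its own change? The scan of bond orders along the path has three entries: O7-H7 reaches half of its change at 18% of the stretch of the path in which the bonds change; O6-H7 reaches half of its change at 19% of that stretch; N5-O7 reaches half of its change at 37% of that stretch.

Is there any pause or second climb on the way? The computed profile answers plainly: the path has a single stage.

Beyond the top the thing to watch is again the position of H7 between the two oxygens, and the distance from N5 to O7. There, 51% into the stretch of the path in which the bonds change, the electronic energy at B3LYP-D3(BJ)/def2-SVP in the gas phase stands at 53.1 kcal/mol above the complex of the two partners; N5-O7 is 1.94 Å long (bond order 0.50), O6-H7 is 0.98 Å long (0.77), O7-H7 is 1.91 Å long (0.07).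

What remains is the height of the barrier itself. The level of the geometry yields a barrier of 56.8 kcal/mol in electronic energy above the complex of the two partners at B3LYP-D3(BJ)/def2-SVP in the gas phase. A single-point energy on the same geometries returns a barrier of 58.5 kcal/mol in electronic energy above the complex of the two partners at ωB97M-V/def2-TZVP//B3LYP-D3(BJ)/def2-SVP in the gas phase.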